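`CS[c:5]1o[cH:7][cH:6][cH:3]1.C[N:2]=[O:4]`

The question is how high the barrier of the cycloaddition of nitrosomethane to a furan stands for each of six groups on C5, and which other quantity goes with it.

C5 is the furan carbon that bears the varied group, and it is bonded to the ring oxygen and to C3. The ring oxygen also binds C7, which bears a hydrogen and is bonded to C6. In the partner, N2 bears a methyl group and is doubly bonded to O4, which bears no further group. The step, written for the methylthio member, is `CS[c:5]1o[cH:7][cH:6][cH:3]1.C[N:2]=[O:4]>>CS[C@@:5]12O[C@@H:7]([CH:6]=[CH:3]1)[O:4][N:2]2C`. Two bonds form, C5-N2 and C7-O4, and the atoms C5, C3, C6, C7, O4 and N2 make up a ring of six atoms at the transition state. C3-C6 rises to a double bond. C5-C3 drops to a single bond, C6-C7 drops to a single bond, and N2-O4 drops to a single bond. In the product, drawn for the same member as `CS[C@@:5]12[CH:3]=[CH:6][C@@H:7]([O:4][N:2]1C)O2`, C5 and C7 are linked in three ways: through the ring oxygen, through C3 and C6, and through N2 and O4. C5 keeps its group and takes N2 as a new neighbour, and C7 takes O4 in the same way. All six members share these changes.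

What differs is the group on C5, a reacting atom. The methylthio member `CS[c:5]1[cH:3][cH:6][cH:7]o1` has sulfur on C5, the bromo member `Br[c:5]1[cH:3][cH:6][cH:7]o1` has bromine, and the acetamido member `CC(=O)N[c:5]1[cH:3][cH:6][cH:7]o1` has a nitrogen that also bears a carbonyl group. The methoxy member `CO[c:5]1[cH:3][cH:6][cH:7]o1` has oxygen there, the ethyl member `CC[c:5]1[cH:3][cH:6][cH:7]o1` has carbon, and the chloro member `Cl[c:5]1[cH:3][cH:6][cH:7]o1` has chlorine. As drawn, the bromo and chloro members carry a halogen on C5 and nothing beyond it. The methylthio, methoxy and ethyl members all place a methyl group one atom out from C5. The acetamido member has a carbonyl group one atom out from C5.

The forecaster reasoned that the barrier would depend on how electron-rich the furan was and on how well the group could stabilise positive charge at C5. The forecaster expected that the methoxy group would give the lowest barrier, as the strongest donor through its lone pairs. The forecaster thought that the methylthio group would come next, with a polarisable sulfur that should support a cation on C5. The acetamido group should follow, since its carbonyl would draw on the lone pair of its nitrogen. The ethyl group was thought to sit in the middle as a weak donor. The two halogens were expected to withdraw electrons and to give the highest barriers. The forecaster judged that bromine would deactivate slightly less than chlorine, and that chlorine would stand highest.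

Now the calculation. Energies are given in electronic energy at ωB97M-V/def2-TZVP//B3LYP-D3(BJ)/def2-SVP in the gas phase, unless something else is named, and a barrier is counted from the separated molecules. The blind forecast that the barriers would rise in the order the methoxy member, the methylthio member, the acetamido member, the ethyl member, the bromo member and the chloro member does not hold: in rising order of the barrier in electronic energy above the separated molecules at ωB97M-V/def2-TZVP//B3LYP-D3(BJ)/def2-SVP in the gas phase: the methoxy member, 13.0 kcal/mol; the acetamido member, 14.7 kcal/mol; the methylthio member, 16.4 kcal/mol, and the ethyl member, 16.7 kcal/mol, about the same; the chloro member, 18.0 kcal/mol, and the bromo member, 18.4 kcal/mol, about the same. Those barriers span a range of 5.4 kcal/mol between the lowest and the highest value of the barrier in electronic energy above the separated molecules at ωB97M-V/def2-TZVP//B3LYP-D3(BJ)/def2-SVP in the gas phase in the series.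

Next, the energy of the whole step. In rising order of the reaction energy in electronic energy between the separate, relaxed molecules of the two sides at ωB97M-V/def2-TZVP//B3LYP-D3(BJ)/def2-SVP in the gas phase: the methoxy member, -11.2 kcal/mol; the acetamido member, -8.8 kcal/mol; the chloro member, -7.6 kcal/mol, and the methylthio member, -6.9 kcal/mol, and the bromo member, -6.7 kcal/mol, and the ethyl member, -6.7 kcal/mol, about the same. Does the reaction energy go along with the barrier here? Among the six members, in every pair that differs in both, the lower barrier in electronic energy above the separated molecules at ωB97M-V/def2-TZVP//B3LYP-D3(BJ)/def2-SVP in the gas phase goes with the lower reaction energy between the separate, relaxed molecules of the two sides; in four further pairs the barrier differs though the reaction energy does not.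

Now the charges at the transition state. Bond orders are Wiberg bond orders in the IAO basis and charges are IAO charges, at B3LYP-D3(BJ)/def2-SVP. In rising order of the charge on C5 at the transition state: the methylthio member, 0.15 e; the bromo member, 0.22 e; the chloro member, 0.26 e, and the ethyl member, 0.28 e, about the same; the acetamido member, 0.35 e; the methoxy member, 0.44 e. Does the charge on C5 go along with the barrier? Among the six members, in ten of the twelve pairs that differ in both, the lower barrier in electronic energy above the separated molecules at ωB97M-V/def2-TZVP//B3LYP-D3(BJ)/def2-SVP in the gas phase goes with the more positive charge on C5 at the transition state, in the other two with the less positive; in one further pair the barrier differs though that charge does not.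

The forming C5-N2 bond has N2 at its other end. The calculation places -0.02 e on N2 at the transition state of the methylthio member, 0.03 e on N2 at the transition state of the bromo member and -0.03 e on N2 at the transition state of the acetamido member. Beside these stand -0.01 e on N2 at the transition state of the methoxy member, 0.00 e on N2 at the transition state of the ethyl member and 0.03 e on N2 at the transition state of the chloro member. Does the charge on N2 go along with the barrier? Among the six members, in every pair that differs in both, the lower barrier in electronic energy above the separated molecules at ωB97M-V/def2-TZVP//B3LYP-D3(BJ)/def2-SVP in the gas phase goes with the more negative charge on N2 at the transition state; in four further pairs the barrier differs though that charge does not.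

The two forming bonds come next, taken in three members. The two forming bonds have made 55% of their change in bond order on average at the transition state of the methylthio member, and C5-N2 is further along than C7-O4 at the transition state of the methylthio member. The same structure has a synchronicity of 0.74 at the transition state of the methylthio member. At the transition state of the methoxy member, C7-O4 is less advanced than C5-N2, and the same structure has a synchronicity of 0.66 at the transition state of the methoxy member. The two forming bonds have made 60% of their change in bond order on average at the transition state of the bromo member, and the transition state of the bromo member is late.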